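Two molecules meet in this case, and the groups on their reacting carbons can be read straight from the drawing. In the alcohol `c1coc([CH2:6][OH:5])n1`, C6 carries the hydroxyl oxygen O5, the hydrogen H6 and a second hydrogen that takes no part. C6 is also attached to a five-membered ring, at the ring carbon that stands between the ring oxygen and the ring nitrogen. In the aldehyde `C1CC1[CH:4]=[O:7]`, C4 carries the carbonyl oxygen O7 and a three-membered carbon ring. The products are the aldehyde `O=Cc1ncco1` and the alcohol `OCC1CC1`. The full labelled step is `c1coc([CH2:6][OH:5])n1.C1CC1[CH:4]=[O:7]>>c1coc([CH:6]=[O:5])n1.C1CC1[CH2:4][OH:7]`.

The step drawn here, read from left to right, is an uncatalysed transfer of two hydrogens from an alcohol to a carbonyl group.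

Two bonds form, H6-C4 and H5-O7, and two break, H6-C6 and O5-H5. In the drawn products C6-O5 rises to a double bond and C4-O7 drops to a single bond, so the two carbons exchange roles.

From these structures alone, a forecaster reasoned as follows. Both hydrogens should move within one cyclic arrangement, so the path should run through a single transition state in one stage, with no intermediate. The forecaster reasoned that the carbon-to-carbon shift of H6 would set the barrier, with no base, metal or acid to polarise the pair. The forecaster expected H6-C6 to change ahead of H6-C4, because the hydrogen would have to cross a region of poor overlap between carbons still far apart. The forecaster judged the exchange to be close to balanced in energy, and it concluded that the transition state would be central.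

The setting, unless another is named: electronic energy, B3LYP-D3(BJ)/def2-SVP, the gas phase, with a barrier measured from the complex of the two partners. Charges are IAO charges and bond orders are Wiberg bond orders in the IAO basis.

For H6 and H5, once 2% of the stretch of the path in which the bonds change lies behind, the electronic energy at B3LYP-D3(BJ)/def2-SVP in the gas phase has come to 15.1 kcal/mol above the complex of the two partners; H6-C4 measures 1.88 Å (bond order 0.05), H5-O7 measures 1.58 Å (0.12), H6-C6 measures 1.11 Å (0.87), O5-H5 measures 0.98 Å (0.74).

Where does the transition state lie on this stretch? The transition state is reached at 44% of the stretch of the path in which the bonds change.

How high is the climb to it? The calculation arrives at a 40.5 kcal/mol barrier above the complex of the two partners, in electronic energy at ωB97M-V/def2-TZVP//B3LYP-D3(BJ)/def2-SVP in the gas phase. The path's own energies give a 35.4 kcal/mol barrier above the complex of the two partners, in electronic energy at B3LYP-D3(BJ)/def2-SVP in the gas phase. The blind forecast of 39.0 kcal/mol for the barrier in electronic energy above the complex of the two partners at B3LYP-D3(BJ)/def2-SVP in the gas phase lies 3.6 kcal/mol over the calculated value.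

How far have the bonds moved at that point? The blind forecast that the transition state would be central holds: at the transition state the four forming and breaking bonds stand, on average, at 50% of their change in bond order; under 40% counts as early and over 60% as late, so it is central; the per cent of the stretch measures something else, the place on the way. Bond by bond, H6-C4, H5-O7, H6-C6 and O5-H5 are about equally far along at the transition state.

Do the bonds change together or one after the other? H6-C6 reaches half of its change at 43% of the stretch of the path in which the bonds change, and H6-C4 reaches half of its change at 44% of that stretch. The blind forecast that H6-C6 would change before H6-C4 along the path stays open: the calculation does not settle it. As for the course of the path as a whole, the forecast that the path would run in one stage holds: along the path the bonds change in one stage.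

Around C4 and O7, once 76% of the stretch of the path in which the bonds change lies behind, the electronic energy at B3LYP-D3(BJ)/def2-SVP in the gas phase has come to 21.9 kcal/mol above the complex of the two partners; H6-C4 measures 1.12 Å (bond order 0.84), H5-O7 measures 0.98 Å (0.74), H6-C6 measures 1.78 Å (0.09), O5-H5 measures 1.56 Å (0.13).

From the point at 76% of that stretch the energy has 12.7 kcal/mol yet to fall to the minimum at the product end of the path. The step carries a 9.2 kcal/mol reaction energy between the minima at the two ends of the path, in electronic energy at B3LYP-D3(BJ)/def2-SVP in the gas phase. At this level and between these minima, the exchange lies further uphill than the near balance that the forecaster expected.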